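`[N-:7]=[N+:2]=[O:9].COC(=O)C[C:5](C)=[CH2:4]>>COC(=O)C[C@@:5]1(C)[N:7]=[N:2][O:9][CH2:4]1`

`[N-:7]=[N+:2]=[O:9].C[C:5](CC#N)=[CH2:4]>>C[C@:5]1(CC#N)[N:7]=[N:2][O:9][CH2:4]1`

One class holds both reactions shown: taken from left to right as drawn, either one is a 1,3-dipolar cycloaddition of nitrous oxide to an alkene.

Both reactions have nitrous oxide on the left-hand side, a chain of N7, N2 and O9 with a formal negative charge on N7 and a formal positive charge on N2. Beside it in both stands an alkene whose methylene end, C4, is double-bonded to C5, and C5 bears a methyl group and one other group. The right-hand side of each reaction is a single neutral molecule, a ring of five atoms that runs C4, O9, N2, N7, C5 and back to C4. This ring has two bonds that the left-hand side lacks. The new bond O9-C4 joins the oxygen of nitrous oxide to the methylene end of the alkene, and the new bond N7-C5 joins the terminal nitrogen to the other alkene carbon. C4-C5 drops to a single bond, O9-N2 drops to a single bond, and the formal charges on N7 and N2 are gone. The one group changed from member to member is the other group on C5: (methoxycarbonyl)methyl in the (methoxycarbonyl)methyl member, cyanomethyl in the cyanomethyl member. On both sides of each reaction its methylene carbon is bonded to C5, an atom whose bonds change, and the ester group or the cyano group is attached to that methylene carbon.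

Right-hand side less left-hand side, taken between the separate, relaxed molecules of the two sides: that is either member's reaction energy; the structures of reactants and products were optimised once, at B3LYP-D3(BJ)/def2-SVP, and both levels use them; gas phase and electronic energy are common to the four reaction energies; which member has the lower, that is the more negative, reaction energy is said only for differences above 1.0 kcal/mol. The (methoxycarbonyl)methyl member's reaction energy at B3LYP/def2-SVP amounts to -3.9 kcal/mol, the cyanomethyl member's to -2.0 kcal/mol; the (methoxycarbonyl)methyl member's reaction energy is the lower of the two, by 1.9 kcal/mol. At B3LYP-D3(BJ)/def2-SVP, -8.9 kcal/mol is computed as the reaction energy of the (methoxycarbonyl)methyl member, -6.8 kcal/mol as that of the cyanomethyl member: a difference of 2.1 kcal/mol, and the (methoxycarbonyl)methyl member lies lower. Run the cyanomethyl member's reaction forwards and the (methoxycarbonyl)methyl member's backwards, on paper: the energy of that exchange is the cyanomethyl member's reaction energy less the (methoxycarbonyl)methyl member's. On going from B3LYP/def2-SVP to B3LYP-D3(BJ)/def2-SVP the reaction energy of the (methoxycarbonyl)methyl member shifts by -5.0 kcal/mol, the one of the cyanomethyl member by -4.8 kcal/mol; that takes the difference from +1.9 kcal/mol to +2.1 kcal/mol: a change of 0.2 kcal/mol. For this class the count runs over 245 pairs, which draw on 216 reactions: signs aside, the median is 4.9 kcal/mol for a reaction energy's shift and 0.5 kcal/mol for a difference's change, and 0.9 kcal/mol bounds the change in eight pairs out of ten; a lower member is named at B3LYP/def2-SVP in 181 pairs; at B3LYP-D3(BJ)/def2-SVP that member stays lower in 165, gives way in none, and the call is too close in 16; this pair is one of the pairs counted for the class. Looking ahead to the next pair of this class, the difference at B3LYP/def2-SVP serves as the estimate at B3LYP-D3(BJ)/def2-SVP, to within 0.9 kcal/mol eight times out of ten; the lower member stays the lower in 165 of 181 pairs that can be ranked; a difference changes by 0.5 kcal/mol in the median, a reaction energy on its own shifts by 4.9 kcal/mol: at least twice as much; the accuracy of either level is not what these counts test. Carried over unchanged, this pair's difference would be off by 0.2 kcal/mol, within the 0.9 kcal/mol allowed; the ranking is the same both times: the (methoxycarbonyl)methyl member lies lower at B3LYP/def2-SVP and at B3LYP-D3(BJ)/def2-SVP.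

How often such an estimate holds was counted on some computed cases of the class; for further cases it may hold less often.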